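Question: what does "the barrier" of the allyl shift in `[CH2:1]=[CH:7][CH2:6][O:4][c:12]1[cH:11][cH:10][cH:9][c:3](CO)[cH:8]1` mean, and what values can it take for one and the same saddle point?

Read the structures as drawn. The ring carbon C12 bears the ether oxygen O4, and O4 carries the allyl chain C6, C7, C1. Next to C12 stands C8, a ring carbon with one hydrogen, and on the other side of C8 stands C3, which bears the hydroxymethyl group. In the step, C8-C1 forms and O4-C6 breaks. C12-O4 rises to a double bond, C6-C7 rises to a double bond, and C7-C1 drops to a single bond. The product is `[CH2:6]=[CH:7][CH2:1][C@H:8]1[C:12](=[O:4])[CH:11]=[CH:10][CH:9]=[C:3]1CO`, in which C8 carries the allyl group and four single bonds. The saddle point has the shape of a chair.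

The forecaster reasoned that the barrier should come mainly from giving up the ring's cyclic conjugation, and it reasoned that the emerging carbonyl group and the emerging carbon-carbon bond would repay only part of that cost. It thought that the hydroxymethyl group beside the receiving carbon would add somewhat to the barrier. Its electronic influence was expected to be small. For the reaction energy, the forecaster argued that the loss in the ring and the gain of a carbonyl group and a carbon-carbon bond should nearly cancel, so that the product would lie slightly below the ether.

An energy now needs its convention: unless something else is named, an energy here is an electronic energy at ωB97M-V/def2-TZVP on geometries from B3LYP-D3(BJ)/def2-SVP in the gas phase, and a barrier is counted from the reactant at its lowest located minimum. For the climb to the chair saddle point the calculation finds a barrier of 39.5 kcal/mol in electronic energy above the reactant at its lowest located minimum at ωB97M-V/def2-TZVP//B3LYP-D3(BJ)/def2-SVP in the gas phase. The blind forecast of 32.0 kcal/mol for the barrier in electronic energy above the reactant at its lowest located minimum at ωB97M-V/def2-TZVP//B3LYP-D3(BJ)/def2-SVP in the gas phase was 7.5 kcal/mol too low. On the energy of the step as a whole, the blind forecast of -3.0 kcal/mol for the reaction energy in electronic energy between the separate, relaxed molecules of the two sides at ωB97M-V/def2-TZVP//B3LYP-D3(BJ)/def2-SVP in the gas phase was 10.7 kcal/mol too low.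

Now the kind of energy. Zero-point energy is the vibrational energy that a molecule keeps even in its lowest vibrational state. With that term added, going from electronic energy to electronic energy with zero-point energy at B3LYP-D3(BJ)/def2-SVP in the gas phase lowers the barrier, counted from the reactant at its lowest located minimum, by 1.4 kcal/mol. For the next kind, going from electronic energy to enthalpy at B3LYP-D3(BJ)/def2-SVP in the gas phase lowers the barrier, counted from the reactant at its lowest located minimum, by 1.7 kcal/mol. With the harmonic treatment of all modes, going from electronic energy to free energy (harmonic, 1 atm) at B3LYP-D3(BJ)/def2-SVP in the gas phase moves the barrier, counted from the reactant at its lowest located minimum, by 0.5 kcal/mol, which counts as about the same. Treating the low modes after Grimme and taking the other standard state, the same saddle point has a barrier of 38.6 kcal/mol in free energy (low modes after Grimme, 1 M) above the reactant at its lowest located minimum at ωB97M-V/def2-TZVP//B3LYP-D3(BJ)/def2-SVP in the gas phase.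

Finally the starting point of the count. Following the path back from the saddle point leads to a minimum of its own, and from there the result is a barrier of 38.9 kcal/mol in electronic energy above the minimum at the reactant end of the path at ωB97M-V/def2-TZVP//B3LYP-D3(BJ)/def2-SVP in the gas phase.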